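`CC(=O)OC[C@H]1[C@H](C)[C@H:7]2[C:4](=O)[O:9][C@@H:5]1[CH:2]=[CH:8]2>>O=[C:4]=[O:9].CC(=O)OC[C@H]1[C@H](C)[CH:7]=[CH:8][CH:2]=[CH:5]1`

`CCOC(=O)[C@@H]1[C@@H](C)[C@@H:7]2[C:4](=O)[O:9][C@H:5]1[CH:2]=[CH:8]2>>O=[C:4]=[O:9].CCOC(=O)[C@@H]1[C@@H](C)[CH:7]=[CH:8][CH:2]=[CH:5]1`

As drawn, from left to right, either reaction is a retro-Diels-Alder loss of carbon dioxide from the bicyclic adduct of a 2-pyrone and an alkene.

Same in both: the connectivity of the bicyclic core, the methyl group and every labelled atom. Each reactant is a bridged bicyclic lactone with three two-atom bridges. The bridgeheads are C5 and C7. One bridge runs through the lactone: C7 is bonded to the carbonyl carbon C4, C4 to the ring oxygen O9, and O9 to C5. The second bridge is the alkene, with C2 on C5, C8 on C7 and a double bond drawn between C2 and C8. The third bridge is a pair of unlabelled saturated ring carbons: the one bonded to C7 carries the methyl group, and the one bonded to C5 carries the group that differs.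

Bond changes, for both members: two bonds break, C7-C4 and C5-O9, and none forms. C7-C8 rises to a double bond, C2-C5 rises to a double bond, C8-C2 drops to a single bond, and O9-C4 rises to a double bond.

The acetoxymethyl member has a methylene on that ring carbon, with the acetoxy oxygen on the methylene. The ethoxycarbonyl member has the ester carbonyl carbon bonded directly to that ring carbon, with the ethoxy oxygen on the carbonyl carbon. In both members the group sits next to a reacting atom, C5.

C4, O9 and the carbonyl oxygen end up as carbon dioxide. The other product is a cyclohexadiene: a six-carbon ring with two double bonds, with the methyl group and the varied group on its two neighbouring saturated carbons.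

No lower barrier is named where the two lie within 1.0 kcal/mol; the numbers compared are barriers at B3LYP-D3(BJ)/def2-SVP in the gas phase; one set of geometries, from B3LYP-D3(BJ)/def2-SVP, serves both kinds of energy, and the harmonic frequencies come from there too; both members' barriers are counted from the reactant at its lowest located minimum; to get the zero-point-corrected energy, the harmonic vibrations' zero-point energy is added to the electronic energy.

For the acetoxymethyl member the barrier in electronic energy is 34.3 kcal/mol, for the ethoxycarbonyl member it is 31.1 kcal/mol, a gap of 3.2 kcal/mol with the ethoxycarbonyl member as the lower.

In the zero-point-corrected energy the calculation gives 31.4 kcal/mol for the acetoxymethyl member and 28.6 kcal/mol for the ethoxycarbonyl member: the two lie 2.8 kcal/mol apart, and the ethoxycarbonyl member has the lower barrier.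

Going from electronic energy to the zero-point-corrected energy, the barrier of the acetoxymethyl member moves by -2.9 kcal/mol, that of the ethoxycarbonyl member by -2.5 kcal/mol; taken as the ethoxycarbonyl member's barrier less the acetoxymethyl member's, the gap is -3.2 kcal/mol in electronic energy and -2.8 kcal/mol in the zero-point-corrected energy, a move of 0.4 kcal/mol.

Taking the counted pairs of the class together, 115 pairs of 117 reactions, a gap moves by 0.1 kcal/mol in the median where a barrier moves by 2.6 kcal/mol (sizes alone), and by 0.1 kcal/mol or less in eight pairs of ten; taken over the 26 pairs whose gap is called in electronic energy: the same order in the zero-point-corrected energy in 24, the other order in none, too close to call in 2; the class's count takes in this pair too.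

If a further pair of this class is in question, what the gap is in electronic energy serves as the estimate in the zero-point-corrected energy, and eight of ten stay within 0.1 kcal/mol of that; against a gap's 0.1 kcal/mol, a barrier's own median move is 2.6 kcal/mol: twice as much or more; what is counted is what the change of the kind of energy does to a pair's gap, not the error of the harmonic treatment.

With 0.4 kcal/mol, the move of this pair's gap lies beyond the allowance of 0.1 kcal/mol; the ethoxycarbonyl member has the lower barrier in electronic energy and in the zero-point-corrected energy alike: the order holds.

How often such an estimate holds was counted on some computed cases of the class; for further cases it may hold less often.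

B3LYP-D3(BJ)/def2-SVP puts the electronic barriers too low: on the same geometries ωB97M-V/def2-TZVP gives 40.0 kcal/mol for the acetoxymethyl member and 38.4 kcal/mol for the ethoxycarbonyl member.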